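`CC(C)(C)O[C:2](=[CH2:9])[N-:6][N+:7]#[C:4]C`

Bonds to sort out, by label: C4-C9, N6-C2, C4-N7, C2-C9 and N6-N7, all in `CC(C)(C)O[C:2](=[CH2:9])[N-:6][N+:7]#[C:4]C>>CC(C)(C)O[C:2]1=[N:6][N:7]=[C:4](C)[CH2:9]1`. As drawn, from left to right, this step is a 1,5-electrocyclisation of an N-vinyl nitrile imine.

The reactant `[CH2:9]=[C:2]([N-:6][N+:7]#[C:4]C)OC(C)(C)C` is an open chain, and reading along it gives C9, C2, N6, N7, C4. C9 is a methylene end, double-bonded to C2. C2 carries the tert-butoxy group through its oxygen and is singly bonded to N6. N6 bears the formal negative charge and has no substituent beyond its two chain neighbours. N7 bears the formal positive charge, sits between N6 and C4, and is triple-bonded to C4. C4 carries a methyl group. So the two formal charges sit on adjacent nitrogens, and the molecule is neutral overall. The chain ends are C9 and C4, and those are the two atoms that have to meet.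

C4-C9 forms: that is the one new bond, and nothing breaks as drawn. C2-C9 drops to a single bond. N6-C2 rises to a double bond. C4-N7 goes from triple to double. N6-N7 is drawn single on both sides. No bond to the tert-butoxy group or to the methyl group changes.

The product `C[C:4]1=[N:7][N:6]=[C:2](OC(C)(C)C)[CH2:9]1` is a five-membered ring made of C2, N6, N7, C4 and C9, with no formal charges left. C9 is now a ring methylene between C2 and C4.

Gas phase, electronic energies, barriers from the reactant at its lowest located minimum; the geometries come from B3LYP-D3(BJ)/def2-SVP. Between B3LYP-D3(BJ)/def2-SVP and B3LYP-D3(BJ)/def2-TZVP this step's barrier moves by -0.8 kcal/mol: from 14.3 kcal/mol to 13.5 kcal/mol. Over 100 steps of the class, computed alike, that change has a median of -1.2 kcal/mol; its middle eight tenths run from -1.5 kcal/mol to -0.8 kcal/mol: this step lies at the upper edge of that span. In eight of ten or more of these steps the class's median, added to the barrier at B3LYP-D3(BJ)/def2-SVP, gave the barrier at B3LYP-D3(BJ)/def2-TZVP to within 0.4 kcal/mol: on a next step of the class computed alike allow for that much. On this step itself 14.3 kcal/mol with the median added gives 13.1 kcal/mol, 0.4 kcal/mol from the 13.5 kcal/mol at B3LYP-D3(BJ)/def2-TZVP: within that allowance; taken as it is, the barrier at B3LYP-D3(BJ)/def2-SVP misses that at B3LYP-D3(BJ)/def2-TZVP by 0.8 kcal/mol; this step is one of the 100 steps counted.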